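We begin at the reactant end of the path, before any bond has started to change. The step as drawn is `C/[N+:4]([CH2-:1])=[CH:7]\C#N.CO[C:6]#[C:5]C>>CO[C:6]1=[C:5](C)[C@H:7](C#N)[N:4](C)[CH2:1]1`. The step drawn here, read from left to right, is a 1,3-dipolar cycloaddition of an azomethine ylide to an alkyne.

Take the ylide atom by atom. Its reacting part is a chain of three atoms: C1, N4 and C7. C1 is a methylene end with two hydrogens and the formal negative charge. N4, in the middle, bears the formal positive charge and a methyl group, and it is doubly bonded to C7. C7 bears one hydrogen and a cyano group.

The alkyne brings two reacting atoms, C5 and C6, joined by a triple bond. C6 bears a methoxy group through its oxygen. C5 bears a methyl group. The two ends of the alkyne differ, and so do the two ends of the ylide: C1 carries hydrogens alone, while C7 carries the cyano group. The drawing pairs them one way.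

Two bonds form in this step. C7-C5 is a new bond, and it joins the cyano-bearing carbon to the methyl-bearing alkyne carbon. C1-C6 is the other new bond, and it joins the methylene end to the methoxy-bearing alkyne carbon. C5-C6 goes from the triple bond of the alkyne to the double bond of the product.

The product is a five-membered ring with one nitrogen in it. Going round the ring, the atoms are N4, C1, C6, C5 and C7, and C7 closes back onto N4. Every group stays on the atom that brought it: the methoxy group on C6, the methyl group on C5, the cyano group and the hydrogen on C7, the methyl group on N4. C1 is now a ring methylene between N4 and C6. C7 is a stereocentre as drawn, carrying hydrogen, the cyano group, N4 and C5. The product is neutral as drawn, and N4 ends with three single bonds, to C1, to C7 and to its methyl group.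

Counted from the complex of the two partners, the energies are electronic, at B3LYP-D3(BJ)/def2-SVP in the gas phase; how far a bond has come is measured by the share made of its change in Wiberg bond order from end to end of the path. 7.4 kcal/mol up to the saddle point, -72.4 kcal/mol from end to end of the path. The saddle point in numbers: C7-C5 2.66 Å (bond order 0.16) and C1-C6 2.30 Å (bond order 0.24). At the saddle point the two forming bonds have come 20% of their way on the mean; its class, 123 steps computed alike, has a median of 21%, with eight of ten from 15% to 23%: this step lies inside that span. Cut in two at their median reaction energy, -67.2 kcal/mol, these steps part so: the more downhill half has its saddle points at a median of 19%, the other half at 22%: in this class the bonds have come less far at the saddle points of the more downhill steps; this step is of the more downhill half. The 87 classes computed alike, cut in three by their median reaction energies: in the most downhill third (-107.9 kcal/mol to -31.5 kcal/mol) the classes' saddle points lie at a median of 27%, in the middle third at 39%, in the third at the uphill end (-9.5 kcal/mol to +39.7 kcal/mol) at 51%; this step's class, at -67.2 kcal/mol, is of the first third; for related steps textbooks know this direction, the more downhill the earlier the saddle point, as the Hammond postulate.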